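Study note to self: start with the groups on the reacting atoms, since they can all be read straight off the drawing: `CC(C)[C:7]1=[CH:9][CH2:2][S:4](=O)(=O)[C@H:1]1C>>CC(C)/[C:7]([CH:9]=[CH2:2])=[CH:1]\C.O=[S:4]=O`.

The step drawn here, read from left to right, is a cheletropic loss of sulfur dioxide from a 3-sulfolene to a diene.

Left side, `CC(C)[C:7]1=[CH:9][CH2:2][S:4](=O)(=O)[C@H:1]1C`: a five-membered ring of four carbons and one sulfur. Going round it: S4, C1, C7, C9, C2, back to S4. S4 is the sulfonyl sulfur, with two doubly bonded oxygens. C1 is attached to S4 and carries a methyl group and one hydrogen; it is the one stereocentre drawn in the ring. C7 is attached to C1 and carries the isopropyl group and no hydrogen. C9 carries one hydrogen and is double-bonded to C7. C2 is a methylene group between C9 and S4. The two carbons on sulfur therefore differ as drawn: C2 has only hydrogens on it, and C1 has the methyl group, with the isopropyl-bearing C7 next door.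

Now the bond changes. C2-S4 breaks and C1-S4 breaks. The ring opens at both of its sulfur contacts, and sulfur leaves with its two oxygens as `O=S=O`. In the same step, C2-C9 rises to a double bond, C7-C1 rises to a double bond, and C9-C7 drops to a single bond. No new connection between atoms appears: every pair of atoms bonded on the right is already bonded on the left. Only the two bonds to sulfur go, and the three carbon-carbon bonds change their order.

Right side: the open-chain diene `[CH2:2]=[CH:9]/[C:7](=[CH:1]/C)C(C)C`, with four carbons in a row, C2, C9, C7, C1. C2 is now a terminal methylene group. C9 keeps its one hydrogen. C7 keeps the isopropyl group on an inner position of the diene. C1 keeps its methyl group and its hydrogen at the other end of the diene. The stereocentre at C1 is gone, and the drawing gives a fixed geometry at the C7-C1 double bond. None of the three structures carries a formal charge.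

What I want from the path: how far have C2-S4 and C1-S4 come at the saddle point?

Energies are electronic, at B3LYP-D3(BJ)/def2-SVP in the gas phase, counted from the minimum at the reactant end of the path; how far a bond has come means the share made of its change in Wiberg bond order between the path's two ends. This step's barrier is 18.5 kcal/mol and its reaction energy +1.3 kcal/mol. At the saddle point C2-S4 measures 2.42 Å (bond order 0.30) and C1-S4 measures 2.18 Å (bond order 0.41). There the two breaking bonds have come 54% of their way on the mean; in its class, 408 steps computed alike, the median is 54% and eight of ten lie between 50% and 58%: this step lies inside that span. Of these steps the half with a reaction energy of +1.1 kcal/mol or under has its saddle points at a median of 54%, the other half at 55%: within a point of each other: in this class the two halves do not part; this step is of the half with the higher reaction energies. Three classes computed alike, in the order of their median reaction energies, each with that median and with the median of how far the bonds have come at its saddle points: a Diels-Alder reaction with an alkyne as the dienophile, 78 steps: -54.9 kcal/mol, 29%; a [2+2] cycloaddition of a ketene with a carbonyl compound to a beta-lactone, 342 steps: -30.7 kcal/mol, 34%; this step's class, 408 steps: +1.1 kcal/mol, 54%. On a next step of this step's class allow for 4 points to either side of the class's median: eight of ten or more of its steps lie within that. On the same geometries the more reliable ωB97M-V/def2-TZVP gives this step a barrier of 32.6 kcal/mol and a reaction energy of +14.7 kcal/mol. At ωB97M-V/def2-TZVP the median reaction energy for this step's class would be about +14 kcal/mol in place of +1.1 kcal/mol.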